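`C[C@@H:1](C1OCCO1)[C:6](=O)[CH:4]=[N+:9]=[N-:8]>>C[C@@H:1](C1OCCO1)[CH:4]=[C:6]=O.[N:9]#[N:8]`

`CC[C@@H:1](C)[C:6](=O)[CH:4]=[N+:9]=[N-:8]>>CC[C@@H:1](C)[CH:4]=[C:6]=O.[N:9]#[N:8]`

The two reactions shown share their class: either one, taken from left to right as drawn, is a Wolff rearrangement.

The one thing that differs between the two structures is the group on C1: the 1,3-dioxolan-2-yl member carries a five-membered ring with two oxygens there, bonded to C1 through the carbon between those oxygens, and the ethyl member carries an ethyl group. On the left of each reaction stands one molecule, a diazoketone: C1 is bonded to the carbonyl carbon C6, and C6 to the diazo carbon C4, which holds the two nitrogens N9 and N8. On the right stand two molecules, a ketene and dinitrogen. The bond changes are the same in both members. The new bond is C1-C4. C1-C6 is gone, and so is C4-N9. C6-C4, a single bond on the left, is a double bond on the right, and N9-N8, a double bond on the left, is a triple bond on the right. The changed group stands on C1 on both sides, so it sits directly on an atom whose bonds change: its neighbour C1 holds the carbonyl carbon C6 on the left and the ketene carbon C4 on the right.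

Right-hand side less left-hand side, taken between the separate, relaxed molecules of the two sides: that is either member's reaction energy; lower means further towards the negative; at 1.0 kcal/mol or less apart, two reaction energies are too close to call; the level B3LYP-D3(BJ)/def2-SVP and the gas phase are common to the four reaction energies; structures are not part of the comparison: reactants and products are those of B3LYP-D3(BJ)/def2-SVP, and so are the harmonic frequencies; the conditions behind a free energy are an ideal gas at 1 atm for each molecule, and 298.15 K; one molecule ends as two in both reactions: translation and rotation are gained at the cost of vibration, a gain of entropy that the free energy counts and the electronic energy does not.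

The reaction energies in electronic energy are -23.1 kcal/mol (the 1,3-dioxolan-2-yl member) and -21.6 kcal/mol (the ethyl member); the difference comes to 1.5 kcal/mol, and the lower value belongs to the 1,3-dioxolan-2-yl member.

Taken in free energy, the reaction energy is -35.6 kcal/mol in the 1,3-dioxolan-2-yl member's case and -33.8 kcal/mol in the ethyl member's: a difference of 1.8 kcal/mol, and the 1,3-dioxolan-2-yl member lies lower.

On paper, the ethyl member's reaction forwards and the 1,3-dioxolan-2-yl member's backwards add up to an exchange, whose energy is the ethyl member's reaction energy less the 1,3-dioxolan-2-yl member's.

Between electronic energy and free energy the shifts in reaction energy are -12.5 kcal/mol for the 1,3-dioxolan-2-yl member, -12.2 kcal/mol for the ethyl member; with its sign, the difference is +1.5 kcal/mol before and +1.8 kcal/mol after the change, 0.3 kcal/mol apart.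

The count for this class covers 135 pairs built from 108 reactions: a reaction energy shifts by 12.5 kcal/mol in the median, a difference by 0.4 kcal/mol (sizes only); eight in ten differences change by 0.7 kcal/mol at most; a lower member can be named in electronic energy in 63 pairs: in free energy the same member is lower in 48, the other in none, and the call is too close in 15; this pair was itself counted.

If the pair is a new one of this class, take the difference as it stands in electronic energy and use that value in free energy: eight pairs out of ten stay within 0.7 kcal/mol; the lower member stays the lower in 48 of 63 pairs that can be ranked; one reaction energy alone shifts by 12.5 kcal/mol in the median, at least double the 0.4 kcal/mol of a difference; the counts compare one setting with the other and give no verdict on the harmonic treatment.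

Carried over unchanged, this pair's difference would be off by 0.3 kcal/mol, within the 0.7 kcal/mol allowed; the ranking is the same both times: the 1,3-dioxolan-2-yl member lies lower in electronic energy and in free energy.

How often such an estimate holds was counted on some computed cases of the class; for further cases it may hold less often.

B3LYP-D3(BJ)/def2-SVP puts the electronic reaction energies too high: on the same geometries ωB97M-V/def2-TZVP gives -35.0 kcal/mol for the 1,3-dioxolan-2-yl member and -32.5 kcal/mol for the ethyl member.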